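Look at the drawing with me, and start with what sits on each reacting atom. One partner is `[CH2:3]=[NH+:2][CH2-:8]`: C3 and C8 are bare methylene ends, and N2 between them bears a single hydrogen. The other partner is `N#CC[CH:7]=[CH2:6]`: C6 is a bare methylene end, and C7 bears one hydrogen and a cyanomethyl group. So the one substituent on any reacting atom is that cyanomethyl group on C7, with a methylene carbon between C7 and the cyano group.

What has to happen? Put the two partners together and you get `[CH2:3]=[NH+:2][CH2-:8].N#CC[CH:7]=[CH2:6]>>N#CC[C@@H:7]1[CH2:8][NH:2][CH2:3][CH2:6]1`. Each end of the dipole finds one alkene carbon: C3 goes to C6, the bare end, and C8 goes to C7, the end bearing the cyanomethyl group. Two bonds form, C3-C6 and C8-C7, and a ring of five atoms closes. Count them around the ring: N2, C3, C6, C7, C8. C3-N2 drops to a single bond, and C6-C7 drops to a single bond.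

Where is the fork, then, if both paths make the same bonds? It lies in the name of the approach. Path 2 goes through an exo transition state and ends in `N#CC[C@H:7]1[CH2:6][CH2:3][NH:2][CH2:8]1`; path 1 goes through an endo transition state and ends in `N#CC[C@@H:7]1[CH2:6][CH2:3][NH:2][CH2:8]1`. Compare those two products and you will see that they are mirror images, but the configuration drawn at C7 is arbitrary: each path gives both enantiomers. The words exo and endo refer here to the cyanomethyl group.

What would you say from the structures alone? The forecaster reasoned that the cyano group was not conjugated with the alkene, so the two approaches should be nearly equivalent electronically. It expected that what remained would be a mild effect of the substituent. The forecaster expected that the two barriers would come out about the same, and that the gap between them would be small.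

A word on the scale: energies are given in electronic energy at ωB97M-V/def2-TZVP//B3LYP-D3(BJ)/def2-SVP in the gas phase and a barrier is counted from the separated molecules, unless something else is named. How do the two heights compare? The blind forecast that the two barriers would come out about the same does not hold: the barrier in electronic energy above the separated molecules at ωB97M-V/def2-TZVP//B3LYP-D3(BJ)/def2-SVP in the gas phase on path 2, -2.3 kcal/mol, is higher than that on path 1, -4.7 kcal/mol. The blind forecast of 0.4 kcal/mol for the gap between the two barriers in electronic energy above the separated molecules at ωB97M-V/def2-TZVP//B3LYP-D3(BJ)/def2-SVP in the gas phase came out 2.0 kcal/mol too small. In the calculation, the barrier in electronic energy above the separated molecules at ωB97M-V/def2-TZVP//B3LYP-D3(BJ)/def2-SVP in the gas phase of path 2 lies 2.4 kcal/mol above that of path 1, and path 1 is favoured over path 2, of the paths computed.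

How do the two transition states compare? Before you look at the bonds, one definition: by bond order is meant the Wiberg bond order in the IAO basis, by charge the IAO charge, at B3LYP-D3(BJ)/def2-SVP. Placed side by side, the two paths are about the same in the share of its change in bond order that C3-C6 has made, the share of its change in bond order that C8-C7 has made, the charge on C3, the charge on C8, the charge on C6 and the charge on C7, all at the transition state. Now take the two forming bonds in each path in turn. At the transition state of path 2, C3-C6 and C8-C7 are about equally far along. Likewise, at the transition state of path 1, C3-C6 and C8-C7 are about equally far along. Where on the path does each saddle point sit? The transition state is early in both paths.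

What of the two products? The reaction energy in electronic energy between the separate, relaxed molecules of the two sides at ωB97M-V/def2-TZVP//B3LYP-D3(BJ)/def2-SVP in the gas phase on path 1, -74.8 kcal/mol, and that on path 2, -73.9 kcal/mol, are about the same. Enantiomers are equal in energy, so the small difference here can only come from the conformers computed. Finally, step back to the level used for the geometries, and set this beside the gap you have seen: the barrier in electronic energy above the separated molecules at B3LYP-D3(BJ)/def2-SVP in the gas phase on path 2, -4.7 kcal/mol, is higher than that on path 1, -7.5 kcal/mol.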